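This discussion takes up one step, drawn with its reacting atoms labelled: `C[C:4]#[N+:5][CH2-:1].C[C:9](C(F)F)=[CH2:8]>>C[C:4]1=[N:5][CH2:1][CH2:8][C@@:9]1(C)C(F)F`. On these structures the forecaster thought of the terminal carbanion carbon C1 as the most nucleophilic site, which is probably mistaken, since that site in a simple nitrile ylide is usually the nitrile carbon, here C4. The step drawn here, read from left to right, is a 1,3-dipolar cycloaddition of a nitrile ylide to an alkene. Partner A is `[CH2-:1][N+:5]#[C:4]C`, which bears C1, C4 and N5, and partner B is `[CH2:8]=[C:9](C)C(F)F`, which bears C8 and C9. Two bonds form, C1-C8 and C4-C9. C9 carries a methyl group and a difluoromethyl group, while C8 is a terminal methylene. In the product N5 is doubly bonded to C4, and the C8-C9 double bond has become single. That product is a ring of five members.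

The forecaster reasoned that nitrile ylides are among the most reactive dipoles, with a small gap between their occupied and unoccupied frontier orbitals. It reasoned that barriers against simple alkenes should be low. The difluoromethyl group was thought to withdraw electron density from the alkene and to lower its unoccupied orbital. The forecaster expected this to help the attack of the nucleophilic end. It reasoned that polarisation should place the larger coefficient of the empty orbital on C8 and should leave the partial positive charge on C9, where the methyl group would stabilise it, but it was probably mistaken about the charge, since such a polarisation would make C8 the electron-poor end. The forecaster expected the methyl-bearing carbon C4 to reach the quaternary-to-be carbon C9 only late. The forecaster pictured a transition state with C1-C8 well advanced and C4-C9 still long. It judged that the partners would remain far from their final geometry. The forecaster concluded that a transition state with both forming bonds still long should lie early along the path.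

How high is the climb from the complex to the transition state? From here on, unless the sentence names something else, read every energy as electronic energy at ωB97M-V/def2-TZVP on geometries from B3LYP-D3(BJ)/def2-SVP in the gas phase and every barrier as measured from the complex of the two partners. The climb comes out as a barrier of 7.9 kcal/mol above the complex of the two partners, in electronic energy at ωB97M-V/def2-TZVP//B3LYP-D3(BJ)/def2-SVP in the gas phase. The blind forecast of 8.0 kcal/mol for the barrier in electronic energy above the complex of the two partners at ωB97M-V/def2-TZVP//B3LYP-D3(BJ)/def2-SVP in the gas phase turned out 0.1 kcal/mol too high, which counts as a hit.

Where do the two forming bonds stand in the optimised structure? The calculation locates a C4-C9 distance of 2.46 Å at the transition state. The forecast of 2.70 Å for C4-C9 turned out 0.24 Å too long. The second forming bond stands at a C1-C8 distance of 2.51 Å. The forecast of 2.20 Å for C1-C8 turned out 0.31 Å too short. Side by side, C4-C9 at the transition state, 2.46 Å, is shorter than C1-C8, 2.51 Å. The ring closes with a C4-C9 distance of 1.54 Å at the product end of the path and a C1-C8 distance of 1.54 Å. The full path carries a reaction energy that comes to -74.1 kcal/mol between the minima at the two ends of the path, in electronic energy at ωB97M-V/def2-TZVP//B3LYP-D3(BJ)/def2-SVP in the gas phase.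

Which pair of frontier orbitals lies closer in energy? The separate partners offer the HOMO of partner A at -5.3 eV at B3LYP-D3(BJ)/def2-SVP and the LUMO of partner B at -0.4 eV at B3LYP-D3(BJ)/def2-SVP. For the opposite pairing they offer the HOMO of partner B at -7.6 eV at B3LYP-D3(BJ)/def2-SVP and the LUMO of partner A at -0.1 eV at B3LYP-D3(BJ)/def2-SVP. The gap from the HOMO of partner A to the LUMO of partner B at B3LYP-D3(BJ)/def2-SVP, 5.0 eV, is smaller than the gap from the HOMO of partner B to the LUMO of partner A at B3LYP-D3(BJ)/def2-SVP, 7.5 eV.

For the analysis of electrons and bonds that comes next, charges are IAO charges and bond orders are Wiberg bond orders in the IAO basis, at B3LYP-D3(BJ)/def2-SVP. How much charge has crossed between the partners? Partner A has given up 0.14 e of charge at the transition state, and partner B has taken up 0.14 e of charge at the transition state. The terminal carbon of the ylide shows -0.30 e on C1 at the reactant end of the path and -0.26 e on C1 at the transition state. The other terminus shows -0.05 e on C4 at the reactant end of the path and 0.06 e on C4 at the transition state.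

What does it cost to deform the two partners into their shapes at the saddle point? The electronic distortion energy of partner B at B3LYP-D3(BJ)/def2-SVP in the gas phase, 5.6 kcal/mol, is smaller than that of partner A, 9.6 kcal/mol. Set against these costs stands an electronic interaction energy of -14.4 kcal/mol between the two distorted partners at the transition state at B3LYP-D3(BJ)/def2-SVP in the gas phase.

The last question is how far the bonds have come. The calculation assigns a C4-C9 bond order of 0.19 at the transition state and a C1-C8 bond order of 0.24. Within the partners the same structure has a C9-C8 bond order of 1.66 and a C1-N5 bond order of 1.44. C4-C9 has made 20% of its change in bond order, and C1-C8 has made 24% of its change in bond order. On average the two forming bonds stand at 22% of their change in bond order, with a synchronicity of 0.93 at the transition state. C1-C8 and C4-C9 are about equally far along at the transition state. The path has a single stage. On the position of the saddle point along that path, the blind forecast that the transition state would be early holds: this is an early transition state.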